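`C[CH:6](O)[NH:8][CH:4](O)[CH2:3]C`

A: Start with what sits where. The nitrogen N8 bears one hydrogen and links two carbons, C6 and C4, and each of these carries a hydroxyl group. C6 also holds a methyl group and the hydrogen H6. C4 holds a hydrogen of its own and the methylene carbon C3, and C3 carries a methyl group.

B: Is there a ring anywhere in the reactant?

A: None. The whole change as drawn is `C[CH:6](O)[NH:8][CH:4](O)[CH2:3]C>>C/[C:6](O)=[NH+:8]\[CH-:4]O.C[CH3:3]`.

B: Which bonds does that touch?

A: C3-H6 forms, while C4-C3 and C6-H6 break. C6-N8 rises to a double bond. On the right side, N8 carries a formal positive charge and C4 a formal negative one. The second fragment is ethane, built from C3, its methyl group and H6. The other fragment keeps both hydroxyl groups and the methyl group on C6.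

B: What would one expect from these structures alone?

A: The forecaster reasoned that the electrons of the breaking C4-C3 bond would stay with C4. It reasoned that the departing ethyl fragment would then have cation-like character and would need a hydride from C6. The forecaster expected a dipolar product lying far above the closed-shell reactant. It thought ethane a poor leaving group and the cyclic hydride shift awkward. The forecaster guessed a value for the barrier from these costs. For so endothermic a step, the transition state should lie late, close to the dipolar product.

B: And the sequence of the bonds?

A: The forecaster argued that the hydride could not move until C3 was electron-deficient enough to accept it. It expected C4-C3 to stretch considerably first, with the carbon skeleton largely parted before H6 left C6. The transfer to C3 should then finish in a distinct second phase, so the path should run in two stages through one transition state.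

B: Then to the calculation. On what footing do we compare?

A: The level is B3LYP-D3(BJ)/def2-SVP in the gas phase and the energies are given in electronic energy, unless something else is named; a barrier is counted from the minimum at the reactant end of the path. Throughout, by bond order is meant the Wiberg bond order in the IAO basis.

B: What do C3-H6, C4-C3 and C6-H6 look like on the way up?

A: 27% into the stretch of the path in which the bonds change, the electronic energy at B3LYP-D3(BJ)/def2-SVP in the gas phase stands at 52.6 kcal/mol above the minimum at the reactant end of the path; C3-H6 is 1.98 Å long (bond order 0.04), C4-C3 is 2.28 Å long (0.72), C6-H6 is 1.10 Å long (0.88).

B: Where does the transition state lie?

A: The transition state comes at 69% of the stretch of the path in which the bonds change. The blind forecast that the transition state would be late does not hold: judged by how far the bond changes have come, the transition state is central.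

B: How high is that saddle point?

A: The calculation gives a barrier in electronic energy above the minimum at the reactant end of the path at B3LYP-D3(BJ)/def2-SVP in the gas phase that comes to 77.3 kcal/mol. Beside it stands a barrier in electronic energy above the minimum at the reactant end of the path at ωB97M-V/def2-TZVP//B3LYP-D3(BJ)/def2-SVP in the gas phase that comes to 87.8 kcal/mol. For the height, the blind forecast of 65.0 kcal/mol for the barrier in electronic energy above the minimum at the reactant end of the path at B3LYP-D3(BJ)/def2-SVP in the gas phase was 12.3 kcal/mol too low.

B: Look at the atoms at the top. How do the two breaking bonds compare there?

A: At the saddle point, at the transition state, C4-C3 is further along than C6-H6.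

B: And H6, passing between C6 and C3?

A: Along the path C6-H6 and C3-H6 change together. In detail, C3-H6 reaches half of its change at 70% of the stretch of the path in which the bonds change, and C6-H6 reaches half of its change at 70% of that stretch.

B: What about the bond between the two carbons?

A: C4-C3 reaches half of its change at 58% of that stretch.

B: Can C4-C3 and C3-H6 be put in a sequence?

A: The blind forecast that C4-C3 would change before C3-H6 along the path has the numbers leaning its way: they put C4-C3 ahead, though not by enough on every measure for a firm call.

B: What shape does the path have as a whole?

A: The forecast that the path would run in two stages does not hold: along the path the bonds change in one stage.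

B: Past the top, where do H6 and the two carbons stand?

A: 75% into the stretch of the path in which the bonds change, the electronic energy at B3LYP-D3(BJ)/def2-SVP in the gas phase stands at 72.4 kcal/mol above the minimum at the reactant end of the path; C3-H6 is 1.23 Å long (bond order 0.70), C4-C3 is 2.70 Å long (0.14), C6-H6 is 1.58 Å long (0.24). The point at 75% of that stretch is not the path's end: its energy stands 24.0 kcal/mol above the minimum at the product end of the path. The step carries a reaction energy in electronic energy between the minima at the two ends of the path at B3LYP-D3(BJ)/def2-SVP in the gas phase that comes to 48.4 kcal/mol. On the same geometries the more reliable ωB97M-V/def2-TZVP gives this step a reaction energy of +58.4 kcal/mol.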